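Bonds to make and break, by label, in `CC[C:6]#[N+:1][S-:2].FC(F)(F)[C:7]#[CH:5]>>CC[c:6]1[n:1][s:2][cH:5][c:7]1C(F)(F)F`: C6-C7 and S2-C5 are the two to make, while the triple bonds C6-N1 and C7-C5 stay in place as links and give up bond order. As drawn, from left to right, this step is a 1,3-dipolar cycloaddition of a nitrile sulfide to an alkyne. Every reacting atom stays joined to the neighbour it starts with.

One molecule, `CC[C:6]#[N+:1][S-:2]`, is a three-atom chain with C6, N1 and S2 in a row. C6 carries an ethyl group and is triple-bonded to N1. N1 bears the formal plus charge, and the terminal S2 bears the formal minus charge, with a single bond between these two atoms. The other molecule, `FC(F)(F)[C:7]#[CH:5]`, is the alkyne: a trifluoromethyl group sits on C7, a hydrogen sits on the terminal C5, and it carries no formal charge.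

The reacting ends are C6 and S2 on the chain, C7 and C5 on the alkyne. As drawn, the carbon end C6 pairs with C7, the carbon with the trifluoromethyl group, and the sulfur end S2 pairs with C5, the carbon with the hydrogen. N1 is the middle of the chain and takes part in neither new bond.

The product, `CC[c:6]1[n:1][s:2][cH:5][c:7]1C(F)(F)F`, is a five-membered ring of C6, N1, S2, C5 and C7, closed by the two new bonds C6-C7 and S2-C5. The formal charges on N1 and S2 are gone, and the two triple bonds are gone with them. C6 now bears the ethyl group, C7 the trifluoromethyl group, and C5 its hydrogen.

On geometries from B3LYP-D3(BJ)/def2-SVP throughout: electronic energies in the gas phase, with barriers from the complex of the two partners. The two molecules first bind to a complex that lies 8.5 kcal/mol below them at B3LYP-D3(BJ)/def2-SVP; from the separated molecules the saddle point stands at 0.6 kcal/mol: the barriers here count from the complex, where the climb starts. One caution: in a basis of this size each partner borrows the other's basis functions once the two are close, which lowers the complex and the transition state by a few kcal/mol against the separated molecules (basis-set superposition). This step's barrier is 9.1 kcal/mol at B3LYP-D3(BJ)/def2-SVP and 10.1 kcal/mol at B3LYP-D3(BJ)/def2-TZVP: it moves by +1.0 kcal/mol. Its class, 363 steps computed alike, has a median of +0.5 kcal/mol for that change, with eight of ten from -0.4 kcal/mol to +1.0 kcal/mol: this step lies at the upper edge of that span. A small median move, +0.5 kcal/mol: what counts on a next step of this class computed alike is the allowance, 0.9 kcal/mol around the barrier at B3LYP-D3(BJ)/def2-SVP with the median added: it held in eight of ten or more of these steps. For this step too the sum came within the allowance: 9.6 kcal/mol, 0.5 kcal/mol from its barrier at B3LYP-D3(BJ)/def2-TZVP; with nothing added the two barriers lie 1.0 kcal/mol apart; this step is itself among the 363 steps counted.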